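`Cc1[cH:11][c:7](C)[cH:4][nH:12]1>>CC1=[C-:11][C@H:7](C)[CH+:4][NH:12]1` is the first reaction, `N[c:1]1[nH][c:5](N)[c:9](O)[cH:13]1>>N[C@:1]12N[C@@:5]1(N)[C:9](O)=[CH:13]2` the second reaction. I read both the way I read any scheme: what sits on the ring, what moves, and what is there at the end. Both start from a five-membered ring with one nitrogen in it, a pyrrole, and both keep every atom in one molecule.

Take the first reaction. The starting material `Cc1[cH:11][c:7](C)[cH:4][nH:12]1` is a pyrrole with two methyl groups. Going round the ring from the nitrogen N12, which carries a hydrogen, there is C4 with a hydrogen, then C7 with a methyl group, then C11 with the hydrogen H11, and then an unlabelled carbon with the other methyl group, which joins back to N12. One hydrogen moves. C11-H11 breaks and C7-H11 forms, a shift of a hydrogen from one ring carbon to its neighbour. C7-C4, one of the two double bonds of the pyrrole, drops to a single bond. The product `CC1=[C-:11][C@H:7](C)[CH+:4][NH:12]1` has features that the starting material lacked. C7 now has four single bonds, to its methyl group, to the former H11, to C11 and to C4, and it is drawn as a stereocentre. C11 has given up its hydrogen and is drawn with a negative charge, still double-bonded to the methyl-bearing carbon beside it. C4, between C7 and N12, is drawn with a positive charge. The two charges stand on either side of C7 in one ring, and the molecule as a whole stays neutral. N12 keeps its hydrogen, and both methyl groups come through untouched.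

All barriers here stand at ωB97M-V/def2-TZVP on geometries from B3LYP-D3(BJ)/def2-SVP in the gas phase; each barrier is counted from the minimum at the reactant end of the path. A frequency calculation at B3LYP-D3(BJ)/def2-SVP gives the zero-point and thermal terms; the temperature is 298.15 K. From electronic energy to free energy, the first reaction's barrier in kcal/mol reads 82.6 (electronic energy), 79.6 (zero-point energy added), 79.3 (enthalpy), 79.9 (free energy, harmonic, 1 atm), 79.8 (free energy, low modes after Grimme, 1 M).

Now the second reaction. Its starting material `N[c:1]1[nH][c:5](N)[c:9](O)[cH:13]1` is again a pyrrole, this time with three heteroatom groups on it. The ring nitrogen, unlabelled, carries a hydrogen and sits between C1 and C5. Each of these two carbons bears an amino group. C9, next to C5, bears a hydroxyl group, and C13, between C9 and C1, bears the one hydrogen on a ring carbon. Here the change is among the ring carbons. C5-C1 forms, a new bond across the ring between the two carbons that flank the nitrogen. The double bonds rearrange around it: C5-C9 drops to a single bond, C1-C13 drops to a single bond, and C9-C13 rises to a double bond. The product `N[C@:1]12N[C@@:5]1(N)[C:9](O)=[CH:13]2` is bicyclic and is drawn uncharged. A three-membered ring of the nitrogen and two carbons shares one edge with a four-membered carbon ring that holds the one remaining double bond. C1 and C5 are both stereocentres now, each with four single bonds and each still bearing its amino group. The hydroxyl group stays on C9, and every hydrogen stays on the atom where it began.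

From electronic energy to free energy, the second reaction's barrier in kcal/mol reads 79.4 (electronic energy), 77.3 (zero-point energy added), 77.0 (enthalpy), 77.7 (free energy, harmonic, 1 atm), 77.7 (free energy, low modes after Grimme, 1 M). Moving the standard state from 1 atm to 1 M leaves both free-energy barriers as they are: in each reaction one species goes in and one saddle point comes out. Apart from the standard state, the last step moves the first reaction's barrier by about -0.2 and the second's by about 0.0 kcal/mol: the low modes' treatment after Grimme.

The likenesses are plain from the drawings. Each starting material is a pyrrole with a hydrogen on its nitrogen. Each product keeps one carbon-carbon double bond where the pyrrole had two, and each has at least one new stereocentre. The differences are just as plain. One ring carries methyl groups, the other amino groups and a hydroxyl group. The dimethylpyrrole keeps its five-membered ring and ends with two drawn charges; the diaminopyrrole ends as two fused rings with none. Set the two drawings next to each other: in the first reaction a hydrogen is among the atoms whose bonds form or break, in the second reaction none is; both start from one molecule and end as one.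

H11 travels from one ring carbon to the next, and among the 830 reactions from one molecule, where a hydrogen goes from carbon to carbon, the zero-point step has a median of -3.7 and its first and last tenth at -5.2 and -2.7 kcal/mol: the first reaction's, -3.0 kcal/mol, lies between these two tenths. The ring closure in the diaminopyrrole involves carbon atoms alone; among the 5,257 reactions from one molecule with no hydrogen among the atoms whose bonds form or break the zero-point step has a median of -1.9 and its first and last tenth at -3.3 and -0.8 kcal/mol: the second reaction's, -2.1 kcal/mol, lies between these two tenths. In the calculation, zero-point energy shifts the first reaction's barrier by -3.0 and the second reaction's by -2.1 kcal/mol; 0.9 kcal/mol lies between the two steps, and the lower one is the first reaction's. Counting bonds to hydrogen off the drawings gives nine for the dimethylpyrrole and seven for the diaminopyrrole; the first reaction has nine modes above 2,500 cm-1 in the reactant and eight at the saddle point; the second has seven and seven; in both the first count equals the number of bonds to hydrogen atoms. With C11-H11 breaking and C7-H11 forming, of the two zero-point steps the modes above 2,500 cm-1 give -4.7 in the first reaction and -0.3 kcal/mol in the second, 4.4 kcal/mol apart, the lower in the first reaction; all other modes together give +1.7 in the first and -1.8 kcal/mol in the second. The zero-point step is the lower where a hydrogen is among the atoms whose bonds form or break, as in 79 of 100 pairs of this kind. The modes above 2,500 cm-1 are the stretches of the bonds to hydrogen; in the first reaction the hydrogen whose bond breaks has no such stretch at the saddle point, and that stretch's zero-point energy comes off the barrier. Between the hydrogen shift and the ring closure, the first reaction's barrier is the higher in both: by 3.2 kcal/mol in electronic energy and by 2.1 kcal/mol in free energy (low modes after Grimme, 1 M), a gap narrower by 1.1 kcal/mol.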